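Both paths start from the same two molecules, `[CH:5]#[N+:3][S-:7]` and `[O:8]=[C:9]1CCC1`, and both join them into a single five-membered ring. One molecule offers a chain of three atoms, C5, N3 and S7, with a triple bond between C5 and N3. The other is a ketone in a four-membered ring, and it offers the double bond between C9 and O8. Each path forms two bonds, one from each end of the chain, and the new ring holds the whole chain and both atoms of the carbonyl group. On either path C9-O8 drops to a single bond, and the triple bond C5-N3 becomes a double bond. S7 stays bonded to N3 in both products, C5 keeps its hydrogen, and C9 keeps its place in the four-membered ring.

The fork lies in which end of the chain meets which atom of the ketone. On the carbon to dipole sulfur path, drawn as `[CH:5]#[N+:3][S-:7].C1C[C:9](=[O:8])C1>>C1C[C:9]2(C1)[S:7][N:3]=[CH:5][O:8]2`, C5-O8 and S7-C9 form, and the product is `[CH:5]1=[N:3][S:7][C:9]2(CCC2)[O:8]1`, in which C9 carries both O8 and S7. On the carbon to dipole carbon path, drawn as `[CH:5]#[N+:3][S-:7].C1C[C:9](=[O:8])C1>>C1C[C:9]2(C1)[CH:5]=[N:3][S:7][O:8]2`, C5-C9 and S7-O8 form, and the product is `C1=NSOC12CCC2`, in which sulfur and oxygen are bonded to each other. The carbon to dipole carbon path: this way round is one of two ways in which these two partners could add; calculation alone does not settle which way such partners take in an experiment.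

Two questions stand open. Which pairing comes to the smaller barrier from the shared starting point? And what distinguishes the two transition states from each other?

Take the carbon to dipole sulfur path to its saddle point. The optimised structure has 1.90 Å for C5-O8 and 2.66 Å for S7-C9 at the transition state of the carbon to dipole sulfur path. The rival pairing has its own saddle point, and the computed structure there has 1.95 Å for C5-C9 and 2.59 Å for S7-O8 at the transition state of the carbon to dipole carbon path. On that second path, which of the new bonds has come further? For this and for all that concerns the atoms below, by bond order is meant the Wiberg bond order in the IAO basis, by charge the IAO charge, at B3LYP-D3(BJ)/def2-SVP. Of the two bonds in question, C5-C9 is further along than S7-O8 at the transition state of the carbon to dipole carbon path. And where do the saddle points stand along their paths? In the calculation, the transition state is early in both paths.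

Next comes the height of each saddle point. For the energies, unless something else is named, an energy here is an electronic energy at ωB97M-V/def2-TZVP on geometries from B3LYP-D3(BJ)/def2-SVP in the gas phase, and a barrier is counted from the separated molecules. In the calculation, from the carbon to dipole carbon path to the carbon to dipole sulfur path the barrier in electronic energy above the separated molecules at ωB97M-V/def2-TZVP//B3LYP-D3(BJ)/def2-SVP in the gas phase goes down by 12.1 kcal/mol, from 21.1 kcal/mol to 9.0 kcal/mol. The carbon to dipole sulfur path is favoured over the carbon to dipole carbon path, of the paths computed. A second pair of barriers stands beside these: the barrier in electronic energy above the separated molecules at B3LYP-D3(BJ)/def2-SVP in the gas phase on the carbon to dipole sulfur path, 6.5 kcal/mol, is lower than that on the carbon to dipole carbon path, 15.9 kcal/mol.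

What of the two rings drawn above, once they are closed? The reaction energy in electronic energy between the separate, relaxed molecules of the two sides at ωB97M-V/def2-TZVP//B3LYP-D3(BJ)/def2-SVP in the gas phase on the carbon to dipole carbon path, -25.1 kcal/mol, is higher than that on the carbon to dipole sulfur path, -39.4 kcal/mol.

The two transition states remain to be compared atom by atom, and the chain comes up for inspection at both of its ends. At C5, the charge on C5 at the transition state of the carbon to dipole carbon path, -0.05 e, is more negative than that at the transition state of the carbon to dipole sulfur path, 0.09 e. At S7, the charge on S7 at the transition state of the carbon to dipole sulfur path, -0.05 e, is more negative than that at the transition state of the carbon to dipole carbon path, 0.22 e. The ketone has its two reacting atoms as well, C9 and O8, taken here in that order. The two atoms show 0.33 e on C9 at the transition state of the carbon to dipole sulfur path and -0.39 e on O8. The same pair shows 0.29 e on C9 at the transition state of the carbon to dipole carbon path and -0.43 e on O8.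

Does the charge on C5 at the transition state go along with the barrier here?

In this pair the lower barrier in electronic energy above the separated molecules at ωB97M-V/def2-TZVP//B3LYP-D3(BJ)/def2-SVP in the gas phase goes with the more positive charge on C5 at the transition state.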